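`C1CC1[N+:7](=[CH2:3])[O-:6].C[C:9]#[C:4]C1OCCO1`

Both reactions start from the same partner, `C1CC1[N+:7](=[CH2:3])[O-:6]`, and in both its C3, N7 and O6 add across the triple bond of an alkyne that carries a methyl group on C9. Two bonds form, C3-C9 and O6-C4, and the reacting atoms form a ring of five atoms at the transition state. With the 1,3-dioxolan-2-yl group on C4, the reaction is drawn as `C1CC1[N+:7](=[CH2:3])[O-:6].C[C:9]#[C:4]C1OCCO1>>C[C:9]1=[C:4](C2OCCO2)[O:6][N:7](C2CC2)[CH2:3]1`. The alkyne of that member is `C[C:9]#[C:4]C1OCCO1`, and the alkyne of the other member is `COC(=O)C[C:4]#[C:9]C`, with a (methoxycarbonyl)methyl group on C4. In the first, C4 bears the ring carbon between two oxygens; in the second, it bears a methylene group that carries the ester group. The one change therefore sits directly on an atom that gains a bond, C4 being the carbon end of the new O6-C4 bond. How high is the barrier in each member? What charge does C4 carry at the transition state, and does anything differ at C3-C9, the other new bond? Where does each step end?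

The energies come in under one convention: the level is ωB97M-V/def2-TZVP//B3LYP-D3(BJ)/def2-SVP in the gas phase, the energies are given in electronic energy and a barrier is counted from the complex of the two partners, unless something else is named. For this pair, from the (methoxycarbonyl)methyl member to the 1,3-dioxolan-2-yl member the barrier in electronic energy above the complex of the two partners at ωB97M-V/def2-TZVP//B3LYP-D3(BJ)/def2-SVP in the gas phase goes down by 3.1 kcal/mol, from 21.8 kcal/mol to 18.7 kcal/mol.

Now the two transition states. Bond orders are Wiberg bond orders in the IAO basis and charges are IAO charges, at B3LYP-D3(BJ)/def2-SVP. As for the position on the path, the transition state is early in both members. The atom that carries the change comes next: what charge sits on it at the saddle point? The charge on C4 at the transition state of the (methoxycarbonyl)methyl member, 0.01 e, is more positive than that at the transition state of the 1,3-dioxolan-2-yl member, -0.05 e. How far have the two new bonds come, how evenly, and what charge sits on the other reacting atoms? The two members are about the same in the mean share of their change in bond order that the two forming bonds have made, the charge on C3, the charge on O6, the charge on C9 and the synchronicity, all at the transition state.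

In both products, C3-N7 drops to a single bond, and C9-C4 is the double bond of the five-membered ring. For the closed ring, the reaction energy in electronic energy between the minima at the two ends of the path at ωB97M-V/def2-TZVP//B3LYP-D3(BJ)/def2-SVP in the gas phase for the (methoxycarbonyl)methyl member, -41.1 kcal/mol, is higher than that for the 1,3-dioxolan-2-yl member, -42.8 kcal/mol. Last, the calculation shows a barrier for the (methoxycarbonyl)methyl member of 18.2 kcal/mol in electronic energy above the complex of the two partners at B3LYP-D3(BJ)/def2-SVP in the gas phase and a barrier for the 1,3-dioxolan-2-yl member of 15.6 kcal/mol in electronic energy above the complex of the two partners at B3LYP-D3(BJ)/def2-SVP in the gas phase.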